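The bonds to make and break come straight off `CN(C)C(=O)[CH:2]=[N+:9]=[N-:1].[CH2:7]=[S:4]>>CN(C)C(=O)[C@H:2]1[N:9]=[N:1][CH2:7][S:4]1`. C2-S4 forms. N1-C7 forms. I count two new bonds, and together they close one ring. C2-N9 drops to a single bond. S4-C7 drops to a single bond. N9-N1 is a double bond in both drawings, so I give it no word of change. Now I walk the ring in the product: C2, N9, N1, C7, S4, and back to C2. That makes five atoms. I check the ends of the chain. C2 carries one hydrogen and the dimethylamide group on both sides of the arrow. C7 stays a methylene end. The formal charges on N9 and N1 are gone in the product. S4 ends up bonded to both C2 and C7.

The step drawn here, read from left to right, is a 1,3-dipolar cycloaddition of a diazo compound to a thiocarbonyl group.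

That settles the connectivity, and I move on. Three questions stay open. How high is the saddle point? Does its height stay put when I change the kind of energy? Where does the step end?

I need a convention now, and I fix it here. What follows is electronic energy at ωB97M-V/def2-TZVP on geometries from B3LYP-D3(BJ)/def2-SVP in the gas phase wherever nothing else is named, with each barrier counted from the separated molecules.

I begin with the bare number. For this step the calculation gives a 2.8 kcal/mol barrier in electronic energy above the separated molecules at ωB97M-V/def2-TZVP//B3LYP-D3(BJ)/def2-SVP in the gas phase. That is my reference, and I keep the same saddle point from here on. Only the kind of energy changes.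

Zero-point energy is the vibrational energy that a molecule keeps even at absolute zero. Once I include it, I have a 4.8 kcal/mol barrier in electronic energy with zero-point energy above the separated molecules at ωB97M-V/def2-TZVP//B3LYP-D3(BJ)/def2-SVP in the gas phase.

Enthalpy is my next stop. Here I write down a 3.9 kcal/mol barrier in enthalpy above the separated molecules at ωB97M-V/def2-TZVP//B3LYP-D3(BJ)/def2-SVP in the gas phase.

Now I turn to free energy, beginning with the harmonic treatment. I note a 16.3 kcal/mol barrier in free energy (harmonic, 1 atm) above the separated molecules at ωB97M-V/def2-TZVP//B3LYP-D3(BJ)/def2-SVP in the gas phase.

Next I change the treatment of the low modes and nothing else. That entry is a 16.8 kcal/mol barrier in free energy (low modes after Grimme, 1 atm) above the separated molecules at ωB97M-V/def2-TZVP//B3LYP-D3(BJ)/def2-SVP in the gas phase.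

The standard state remains, and I take both treatments through it. The harmonic entry is a 14.4 kcal/mol barrier in free energy (harmonic, 1 M) above the separated molecules at ωB97M-V/def2-TZVP//B3LYP-D3(BJ)/def2-SVP in the gas phase. The entry with the low modes after Grimme is a 14.9 kcal/mol barrier in free energy (low modes after Grimme, 1 M) above the separated molecules at ωB97M-V/def2-TZVP//B3LYP-D3(BJ)/def2-SVP in the gas phase.

I also want that correction on its own. Going from electronic energy to free energy (low modes after Grimme, 1 M) at B3LYP-D3(BJ)/def2-SVP in the gas phase raises the barrier, counted from the separated molecules, by 12.1 kcal/mol.

That leaves the third question, the end of the path. The step shows a reaction energy of -27.6 kcal/mol in electronic energy between the minima at the two ends of the path at ωB97M-V/def2-TZVP//B3LYP-D3(BJ)/def2-SVP in the gas phase. It also shows a reaction energy of -20.1 kcal/mol in electronic energy between the minima at the two ends of the path at B3LYP-D3(BJ)/def2-SVP in the gas phase.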